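Notes on one change. Reactants as drawn: `[CH2:2]=[CH:8][CH2:5][S:4][C:6](=[CH2:7])SC` for the methylthio member, `[CH2:2]=[CH:8][CH2:5][S:4][C:6](=[CH2:7])C` for the methyl member. Each has an allyl chain on S4 and a terminal methylene, C7, on C6. The one thing that varies is the remaining group on C6: methylthio in one, methyl in the other. C6 is itself a reacting atom: C6-S4 rises to a double bond and C7-C6 drops to a single bond. On the allyl side, C5-C8 rises to a double bond and C8-C2 drops to a single bond. The new bond is C7-C2, and S4-C5 breaks. S4 and C7 are each bonded to C6, so both of these bonds sit one atom away from the group's carbon. The products are `[CH2:5]=[CH:8][CH2:2][CH2:7][C:6](=[S:4])SC` and `[CH2:5]=[CH:8][CH2:2][CH2:7][C:6](C)=[S:4]`, each with a thiocarbonyl at C6.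

The forecaster reasoned that positive character would build up around C6 and S4 at the transition state. It reasoned that the lone pairs of a methylthio group on C6 would stabilize that character in a way a methyl group could not match. The forecaster argued that the methylthio group would conjugate with the thiocarbonyl of the product, and that this would lower the transition state further. The forecaster expected the methylthio member to have the lower barrier, and it guessed a size for the gap.

Barriers are counted from the reactant at its lowest located minimum; unless something else is named they are given in electronic energy, in the gas phase, at ωB97M-V/def2-TZVP//B3LYP-D3(BJ)/def2-SVP. The blind forecast that the methylthio member would have the lower barrier holds: the barrier in electronic energy above the reactant at its lowest located minimum at ωB97M-V/def2-TZVP//B3LYP-D3(BJ)/def2-SVP in the gas phase for the methyl member, 26.1 kcal/mol, is higher than that for the methylthio member, 22.7 kcal/mol. For the size of the gap, the blind forecast of 2.5 kcal/mol for the gap by which the methylthio member would lie below the other, both barriers taken in electronic energy above the reactant at its lowest located minimum at ωB97M-V/def2-TZVP//B3LYP-D3(BJ)/def2-SVP in the gas phase, came out 0.9 kcal/mol too small, which counts as a hit. Going from the methylthio member to the methyl member, the barrier in electronic energy above the reactant at its lowest located minimum at ωB97M-V/def2-TZVP//B3LYP-D3(BJ)/def2-SVP in the gas phase of the methyl member lies 3.4 kcal/mol above that of the methylthio member.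

Now the transition state of each member. By bond order is meant the Wiberg bond order in the IAO basis, by charge the IAO charge, at B3LYP-D3(BJ)/def2-SVP. In the methylthio member the six reacting atoms form a chair, and the two forming and breaking bonds have made 43% of their change in bond order on average at the transition state of the methylthio member. In the methyl member the six reacting atoms form a chair, and the two forming and breaking bonds have made 48% of their change in bond order on average at the transition state of the methyl member. The transition state is central in both members.

Next, the atom that joins C6 to the breaking bond. At S4, the charge on S4 at the transition state of the methylthio member, -0.03 e, is more positive than that at the transition state of the methyl member, -0.06 e. The two members are about the same in the charge on C7, the charge on C5, the charge on C2 and the synchronicity, all at the transition state.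

At the product end of the step, the reaction energy in electronic energy between the separate, relaxed molecules of the two sides at ωB97M-V/def2-TZVP//B3LYP-D3(BJ)/def2-SVP in the gas phase for the methylthio member, -12.3 kcal/mol, is lower than that for the methyl member, -4.2 kcal/mol. Last, from the geometry calculation itself, the barrier in electronic energy above the reactant at its lowest located minimum at B3LYP-D3(BJ)/def2-SVP in the gas phase for the methyl member, 19.5 kcal/mol, is higher than that for the methylthio member, 16.2 kcal/mol.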